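Problem. For the fragmentation `CN[C:1](=O)[N:3](C)[CH3:4]>>CN[CH:1]=O.C[N:3]=[CH2:4]`, how high is the barrier, and which of C1-H4 and C1-N3 is further along at the transition state? On the convention of the answer: energies are given in electronic energy at B97-D3/def2-mSVP in the gas phase, unless something else is named, and a barrier is counted from the reactant as the data set optimised it. The energies at B97-D3/def2-mSVP are those of the data set of Grambow, Pattanaik and Green; the set checked that the motion of the imaginary mode fits the bonds that change and reports no path followed down from the saddle point; bond orders, charges and any energy named at B3LYP-D3(BJ)/def2-SVP are ours, on the data set's geometries.

Solution. The reactant `CN[C:1](=O)[N:3](C)[CH3:4]` is a urea whose carbonyl carbon C1 carries, on one side, a methylamino group and, on the other, the nitrogen N3 with two methyl groups. One of these methyl carbons is C4, and H4 is one of its hydrogens. The products are `CN[CH:1]=O`, in which the former H4 is bonded to C1, and `[CH2:4]=[N:3]C`, in which N3 and C4 share a double bond. Setting the two sides next to each other gives the list of changes. C1-H4 forms. C4-H4 breaks. C1-N3 breaks. N3-C4 rises to a double bond. The four reacting atoms C1, N3, C4 and H4 close a ring of four atoms at the saddle point, so the hydrogen goes from one carbon to the other across that small ring.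

What remains to be asked is how high the barrier is and how far each bond has changed at the saddle point. The forecaster reasoned that a hydrogen shift in a four-membered ring should be costly. It reasoned, mistakenly, that the bond from C4 to its hydrogen would be an ordinary one with nothing to weaken it, when in fact the neighbouring nitrogen N3 weakens that bond somewhat. It thought that the bond from the carbonyl carbon to N3 would be held by the delocalised lone pair of the nitrogen, and that this stabilisation would have to be given up. The forecaster held that the carbonyl carbon should take up a hydride-like hydrogen reasonably well, and that the growing imine would give something back. For the geometry, the forecaster pictured the forming bond to hydrogen as somewhat stretched beyond a normal one. It expected the carbon-nitrogen bond to be strongly stretched, since it thought that this cleavage should be the main motion beside the hydrogen shift.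

For the height, the calculation gives a barrier of 93.0 kcal/mol in electronic energy at B97-D3/def2-mSVP in the gas phase (above the reactant as the data set optimised it). On the barrier, the blind forecast of 70.0 kcal/mol for the barrier in electronic energy at B97-D3/def2-mSVP in the gas phase (above the reactant as the data set optimised it) came out 23.0 kcal/mol too low. Between the two sides the calculation gives a reaction energy of 23.1 kcal/mol in electronic energy at B97-D3/def2-mSVP in the gas phase (between the two sides as the data set optimised them). The back reaction has a 69.9 kcal/mol reverse barrier in electronic energy at B97-D3/def2-mSVP in the gas phase (above the products as the data set optimised them together, as one complex).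

For the geometry, the saddle point shows C1-H4 at 1.35 Å and C4-H4 at 1.71 Å and C1-N3 at 1.66 Å at the transition state. The bond to be broken can be set beside C1-N3 measuring 1.39 Å in the reactant as the data set optimised it. On the forming bond, the blind forecast of 1.45 Å for C1-H4 at the transition state came out 0.10 Å too long, which counts as a hit. On the breaking carbon-nitrogen bond, the forecast of 1.95 Å for C1-N3 came out 0.29 Å too long.

The second question needs bond orders: by bond order is meant the Wiberg bond order in the IAO basis, by charge the IAO charge, at B3LYP-D3(BJ)/def2-SVP on the data set's geometries. The calculation gives a bond order of 0.53 for C1-H4 at the transition state and a bond order of 0.67 for C1-N3. On how far each has come: C1-H4 has made 59% of its change in bond order, and C1-N3 has made 41% of its change in bond order. The comparison asked for is then plain: at the transition state, C1-H4 is further along than C1-N3.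

The answer: a barrier of 93.0 kcal/mol in electronic energy at B97-D3/def2-mSVP in the gas phase (above the reactant as the data set optimised it); C1-H4 further along than C1-N3 at the transition state.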